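Student: When someone quotes "the barrier" of this cycloaddition, which number do they mean?

Tutor: Let us begin with the molecules themselves. In `COC(=O)[C:4](C#N)=[N+:8]=[N-:9]` the carbon C4 carries a methyl ester group and a cyano group, and it is joined to N8, which is joined in turn to the terminal N9. N8 is drawn with a positive formal charge and N9 with a negative one. In `C[C:5]#[C:7]C(F)(F)F` the triple bond runs between C5, which bears a methyl group, and C7, which bears the trifluoromethyl group. The product `COC(=O)[C@:4]1(C#N)[N:8]=[N:9][C:5](C)=[C:7]1C(F)(F)F` is a ring of five atoms. To reach it, C4-C7 forms and N9-C5 forms, while C7-C5 drops to a double bond and C4-N8 drops to a single bond. At the saddle point the reacting atoms form a ring of five atoms. C4 ends up bonded to four different neighbours, with the trifluoromethyl group on the ring carbon next to it.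

Now the open questions. How high is the climb to that saddle point? And how far does the answer move when the kind of energy is changed, while the saddle point stays the same?

To quote anything we need a convention: what follows is electronic energy at ωB97M-V/def2-TZVP on geometries from B3LYP-D3(BJ)/def2-SVP in the gas phase wherever nothing else is named, with each barrier counted from the complex of the two partners. For the bare climb the calculation finds a barrier of 26.4 kcal/mol in electronic energy above the complex of the two partners at ωB97M-V/def2-TZVP//B3LYP-D3(BJ)/def2-SVP in the gas phase.

The next kind of energy takes in the vibrations at rest, and going from electronic energy to electronic energy with zero-point energy at B3LYP-D3(BJ)/def2-SVP in the gas phase moves the barrier, counted from the complex of the two partners, by 0.1 kcal/mol, which counts as about the same. Then comes the enthalpy. The enthalpy of activation is the difference in heat content between the transition state and the starting point, that is, the electronic energy together with the zero-point and thermal contributions. Here going from electronic energy to enthalpy at B3LYP-D3(BJ)/def2-SVP in the gas phase lowers the barrier, counted from the complex of the two partners, by 1.1 kcal/mol, and the computed value is a barrier of 25.3 kcal/mol in enthalpy above the complex of the two partners at ωB97M-V/def2-TZVP//B3LYP-D3(BJ)/def2-SVP in the gas phase.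

What does the free energy do? With every vibration treated as harmonic, going from electronic energy to free energy (harmonic, 1 atm) at B3LYP-D3(BJ)/def2-SVP in the gas phase raises the barrier, counted from the complex of the two partners, by 3.0 kcal/mol, which leaves a barrier of 29.4 kcal/mol in free energy (harmonic, 1 atm) above the complex of the two partners at ωB97M-V/def2-TZVP//B3LYP-D3(BJ)/def2-SVP in the gas phase. The soft vibrations can be handled in another way, and then going from electronic energy to free energy (low modes after Grimme, 1 atm) at B3LYP-D3(BJ)/def2-SVP in the gas phase raises the barrier, counted from the complex of the two partners, by 1.6 kcal/mol. Last comes the standard state. Both partners are already held in one complex at the starting point, and with the other standard state the same saddle point shows a barrier of 28.0 kcal/mol in free energy (low modes after Grimme, 1 M) above the complex of the two partners at ωB97M-V/def2-TZVP//B3LYP-D3(BJ)/def2-SVP in the gas phase.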